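`COC(OC)[CH:7]1[CH:3]=[CH:11][CH2:8][CH:9]=[CH:4]1>>COC(OC)[c:7]1[cH:3][cH:11][cH:8][cH:9][cH:4]1.[H][H]`

`c1cc([CH:7]2[CH:3]=[CH:11][CH2:8][CH:9]=[CH:4]2)ccn1>>c1cc(-[c:7]2[cH:3][cH:11][cH:8][cH:9][cH:4]2)ccn1.[H][H]`

Taken from left to right as drawn, each of the two reactions is a loss of dihydrogen from a cyclohexa-1,4-diene to an arene.

The dimethoxymethyl member and the 4-pyridyl member share one ring of six carbon atoms, running C7, C3, C11, C8, C9, C4, and one set of bond changes. The left-hand side of each is a single molecule: C7 bears H7 and the varied group, and C8 is a methylene carbon that bears H8. The right-hand side of each is two molecules, the arene and dihydrogen. The right-hand side has one bond that the left-hand side lacks, H7-H8. Two bonds are gone, H7-C7 and C8-H8. Within the ring, C7-C3, C7-C4, C11-C8 and C8-C9 are drawn single on the left-hand side and gain double-bond character; C3-C11 and C9-C4 are drawn double on the left-hand side and are arene ring bonds on the right-hand side. The changed group stands on C7 on both sides, directly on an atom whose bonds change; C8 lies across the ring from it. In the dimethoxymethyl member, that group is joined to C7 through a carbon bearing two methoxy groups and one hydrogen. In the 4-pyridyl member, it is a pyridine ring joined to C7 through the ring carbon opposite its nitrogen.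

The same structures, those optimised at B3LYP-D3(BJ)/def2-SVP, are used at both levels; only the level changes; the reaction energies stay electronic and in the gas phase; either member's reaction energy is a difference between the separate, relaxed molecules of the two sides: right-hand side less left-hand side; a difference of 1.0 kcal/mol or less is too close to call; above that, the lower reaction energy is the more negative or less positive one. At M06-2X/def2-TZVP the reaction energy of the dimethoxymethyl member is -1.1 kcal/mol and that of the 4-pyridyl member -3.6 kcal/mol; the 4-pyridyl member's reaction energy is the lower of the two, by 2.5 kcal/mol. Taken at ωB97M-V/def2-TZVP, the reaction energy is 0.3 kcal/mol in the dimethoxymethyl member's case and -1.7 kcal/mol in the 4-pyridyl member's: the 4-pyridyl member is lower in reaction energy by 2.0 kcal/mol. Subtracting the dimethoxymethyl member's reaction energy from the 4-pyridyl member's gives the energy of a formal exchange: the 4-pyridyl member's reaction forwards, the dimethoxymethyl member's backwards. Between M06-2X/def2-TZVP and ωB97M-V/def2-TZVP the shifts in reaction energy are +1.4 kcal/mol for the dimethoxymethyl member, +1.9 kcal/mol for the 4-pyridyl member; the difference was -2.5 kcal/mol and becomes -2.0 kcal/mol: a change of 0.5 kcal/mol. For this class the count runs over 107 pairs, which draw on 71 reactions: the median sizes are 1.5 kcal/mol for the shift of a reaction energy and 0.1 kcal/mol for the change of a difference; in eight pairs out of ten the change stays at 0.2 kcal/mol or less; ranking is possible at M06-2X/def2-TZVP for 45 pairs: at ωB97M-V/def2-TZVP the ranking comes out the same in 43, opposite in none, too close to call in 2; this pair is one of the pairs counted for the class. On a further pair from this class, carry the difference at M06-2X/def2-TZVP over unchanged; eight times out of ten the difference at ωB97M-V/def2-TZVP lies within 0.2 kcal/mol of that; in 43 of the 45 ranked pairs the lower member stays the same; for a single reaction energy the median shift is 1.5 kcal/mol: at least twice a difference's 0.1 kcal/mol; what is measured is the change of level, not the error of either level. This pair: a change of 0.5 kcal/mol in the difference, outside the 0.2 kcal/mol that covers eight pairs in ten; and the 4-pyridyl member keeps the lower reaction energy from M06-2X/def2-TZVP to ωB97M-V/def2-TZVP.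

How often such an estimate holds was counted on some computed cases of the class; for further cases it may hold less often.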